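`CCC/C(C)=[C:4]1\[CH2:9][C:8](=O)[O:5]1`

Notes to self, from the drawing: the ring carbon C4 carries an exocyclic double bond to a carbon bearing a methyl and a propyl group, C9 beside it is a methylene, and C8 carries the carbonyl oxygen. The step as drawn is `CCC/C(C)=[C:4]1\[CH2:9][C:8](=O)[O:5]1>>CCCC(C)=[C:4]=[CH2:9].O=[C:8]=[O:5]`. The step drawn here, read from left to right, is a loss of carbon dioxide from a 4-alkylidene beta-lactone to an allene. The left side is one molecule, a four-membered ring of three carbons and one oxygen with that alkylidene group on it. The right side is two molecules, the allene `[CH2:9]=[C:4]=C(C)CCC` and carbon dioxide `O=[C:8]=[O:5]`. Two ring bonds are gone: C9-C8 breaks and O5-C4 breaks. That puts C4 and C9 in one product and C8 and O5 in the other. No bond joins atoms that were apart on the left: the new bonding lies in two links already drawn. C9-C4, drawn single in the ring, rises to a double bond. C4 is the central carbon of the allene and C9 its methylene end. C8-O5, also drawn single, rises to a double bond. C8 ends up with two double bonds to oxygen, one to O5 and one to the former carbonyl oxygen. The geometries, the harmonic frequencies and the energies all come from one level, B3LYP-D3(BJ)/def2-SVP in the gas phase; the class is one in which one molecule becomes two; both reaction energies are taken between the separate, relaxed molecules of the two sides, the reactant side's energy being taken off the product side's; 298.15 K, every species an ideal gas at 1 atm. This step's reaction energy is 2.1 kcal/mol in electronic energy and -12.0 kcal/mol in free energy: a correction of -14.1 kcal/mol. The entropy term alone comes to -11.9 kcal/mol: two molecules move and turn freely where one did, and what was vibration is now free motion; the rest of the correction, -2.2 kcal/mol, is zero-point energy and thermal enthalpy. Over all 8,144 computed steps in which one molecule becomes two, whatever their class, none larger than 24 non-hydrogen atoms, the median correction is -15.1 kcal/mol, four in five from -17.1 kcal/mol to -13.3 kcal/mol; without a class to go by, the estimate is the electronic reaction energy less 15.1 kcal/mol, give or take 2.0 kcal/mol. The margin is too narrow for some kinds of splitting, though, which take off about 18 kcal/mol. The 60 steps counted for this class have their median correction at -14.1 kcal/mol, and four in five of the corrections lie between -14.3 kcal/mol and -13.6 kcal/mol; this step's own correction lies inside that range. With the class known, take 14.1 kcal/mol off a further step's electronic reaction energy to get the one in free energy, with a margin of 0.5 kcal/mol, that range's farthest reach from its median; a margin here is on the correction alone, not on the reaction energy's own accuracy. On this step, by the count of molecules alone, 2.1 kcal/mol less 15.1 kcal/mol gives -13.0 kcal/mol, 1.0 kcal/mol from the computed -12.0 kcal/mol: inside the count's margin of 2.0 kcal/mol. With the class's median, 2.1 kcal/mol less 14.1 kcal/mol, the estimate for this step, -12.0 kcal/mol, meets the computed value to the tenth; of the two the class's rule lands nearer.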